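Look at what is drawn on the board: `C[c:9]1[n:6][n:5](C(F)(F)F)[c:2](=O)[o:8]1` and `COC(=O)c1ccc(-[n:5]2[n:6][c:9](C)[o:8][c:2]2=O)cc1`. Both hold a five-membered ring. Walk around that ring and you meet N5, N6, C9, O8 and C2, and then you are back at N5. A methyl group stands on C9, and an exocyclic oxygen stands on C2. What differs? Only the group on N5: a trifluoromethyl group in one member, and in the other a 4-(methoxycarbonyl)phenyl group, a benzene ring with its ester para to the nitrogen.

Which bonds must go? C9-O8 breaks and N5-C2 breaks, and C2 leaves with O8 as carbon dioxide. What stays behind is a chain in which N6 carries a formal positive charge and N5 a formal negative one. So the group that varies sits directly on an atom that loses a bond.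

What would you expect from these structures alone? The forecaster reasoned that electron density would collect on N5 as N5-C2 stretched. It expected the aryl group to spread that density through its ring and on into the ester carbonyl. It argued that the transition state would share in that benefit. The forecaster thought the trifluoromethyl group would pull on N5 by induction alone, with no conjugated path to offer. It also reasoned that this group would unsettle the reactant, and it judged that this would keep the gap in check. The forecaster concluded that the 4-(methoxycarbonyl)phenyl member would have the lower barrier, and it guessed a figure for the gap.

What follows is electronic energy at ωB97M-V/def2-TZVP on geometries from B3LYP-D3(BJ)/def2-SVP in the gas phase wherever nothing else is named, with each barrier counted from the reactant at its lowest located minimum. The blind forecast that the 4-(methoxycarbonyl)phenyl member would have the lower barrier does not hold: the barrier in electronic energy above the reactant at its lowest located minimum at ωB97M-V/def2-TZVP//B3LYP-D3(BJ)/def2-SVP in the gas phase for the 4-(methoxycarbonyl)phenyl member, 59.2 kcal/mol, is higher than that for the trifluoromethyl member, 54.4 kcal/mol. On the size of the difference, the blind forecast of 3.0 kcal/mol for the gap by which the 4-(methoxycarbonyl)phenyl member would lie below the other, both barriers taken in electronic energy above the reactant at its lowest located minimum at ωB97M-V/def2-TZVP//B3LYP-D3(BJ)/def2-SVP in the gas phase, came out 7.8 kcal/mol too large. What, then, does the change on N5 do to the barrier? The barrier in electronic energy above the reactant at its lowest located minimum at ωB97M-V/def2-TZVP//B3LYP-D3(BJ)/def2-SVP in the gas phase of the trifluoromethyl member lies 4.8 kcal/mol below that of the 4-(methoxycarbonyl)phenyl member.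

Now go inside each transition state. Bond orders are Wiberg bond orders in the IAO basis, at B3LYP-D3(BJ)/def2-SVP. The varied group stands on N5. The bond to ask about next is N5-C2. How far has it come in each member? N5-C2 has made 60% of its change in bond order at the transition state of the trifluoromethyl member, and N5-C2 has made 55% of its change in bond order at the transition state of the 4-(methoxycarbonyl)phenyl member. Then take the other breaking bond, C9-O8. C9-O8 is further along than N5-C2 at the transition state of the 4-(methoxycarbonyl)phenyl member. Now compare the two members over both breaking bonds. The two members are about the same in the mean share of their change in bond order that the two breaking bonds have made and the share of its change in bond order that C9-O8 has made, all at the transition state.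

How evenly do the bonds change in each member? The synchronicity at the transition state of the trifluoromethyl member, 0.85, is larger than that at the transition state of the 4-(methoxycarbonyl)phenyl member, 0.78. And where on the path does each saddle point stand? The transition state is late in both members. Now follow each step to its end, where carbon dioxide has left. The reaction energy in electronic energy between the separate, relaxed molecules of the two sides at ωB97M-V/def2-TZVP//B3LYP-D3(BJ)/def2-SVP in the gas phase for the trifluoromethyl member, 37.8 kcal/mol, is lower than that for the 4-(methoxycarbonyl)phenyl member, 48.0 kcal/mol. Finally, you can turn to the method that supplied the geometries and set its barriers beside those above: the barrier in electronic energy above the reactant at its lowest located minimum at B3LYP-D3(BJ)/def2-SVP in the gas phase for the trifluoromethyl member, 50.2 kcal/mol, is lower than that for the 4-(methoxycarbonyl)phenyl member, 53.5 kcal/mol.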